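Bonds to make and break in `C[C:4](C#N)=[N+:7]=[N-:5].CC[C:1](C)=[S:2]>>CC[C@@:1]1(C)[N:5]=[N:7][C@:4](C)(C#N)[S:2]1`: C4-S2 and N5-C1 have to form, while C4-N7 and S2-C1 each drop to a single bond.

The step drawn here, read from left to right, is a 1,3-dipolar cycloaddition of a diazo compound to a thiocarbonyl group.

Note to self on the partners. The diazo compound `C[C:4](C#N)=[N+:7]=[N-:5]` has the chain C4, N7, N5, with a formal plus charge on N7 and a formal minus charge on N5. C4 and N5 are the two ends of that chain. C4 carries a methyl group and a cyano group. The thioketone `CC[C:1](C)=[S:2]` has S2 double-bonded to C1, and C1 carries a methyl group and an ethyl group.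

Two molecules go in and one comes out. The product `CC[C@@:1]1(C)[N:5]=[N:7][C@:4](C)(C#N)[S:2]1` is a five-membered ring of C1, N5, N7, C4 and S2, and the formal charges of the diazo unit are gone. C4 now bears its methyl group, its cyano group, N7 and S2. C1 now bears its methyl group, its ethyl group, N5 and S2. S2 now links C1 and C4. Both ring carbons are drawn as stereocentres with a defined configuration.

Both barriers count from the separated molecules, at B3LYP-D3(BJ)/def2-SVP, with geometries and harmonic frequencies of that level, as ideal gases at 298.15 K and 1 atm each; in this class two molecules meet at the saddle point. Three terms lead from the electronic barrier to the free energy of activation: zero-point energy, thermal enthalpy, and minus the temperature times the entropy, each as a change. The electronic barrier of this step, 3.7 kcal/mol, becomes 18.2 kcal/mol in free energy: the correction amounts to +14.5 kcal/mol. Taken alone the entropy term amounts to +14.1 kcal/mol; joining two freely moving molecules into one unit at the saddle point trades translation and rotation for vibration. Four in five of 47 counted steps of the class show a correction from +13.3 kcal/mol to +15.0 kcal/mol, median +14.4 kcal/mol; this step's correction lies inside that range. A margin of 1.1 kcal/mol around the electronic barrier plus 14.4 kcal/mol took in at least four in five of these steps: keep it for a further step. Applied here the rule yields 18.1 kcal/mol, the calculation 18.2 kcal/mol; that leaves 0.1 kcal/mol, which is inside the margin.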